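Two bonds have to break in `COC[C:2]1=[C:1](C)[O:7][C:3](=[O:6])[C:9]1=[O:4]>>COC[C:2]([C:1](C)=[O:7])=[C:9]=[O:4].[C-:3]#[O+:6]`, O7-C3 and C3-C9, and no new bond forms. Both hold C3 in the five-membered ring of `COC[C:2]1=[C:1](C)[O:7][C:3](=[O:6])[C:9]1=[O:4]`, so C3 leaves with O6 as `[C-]#[O+]`. C3-O6 rises to a triple bond, and the remaining atoms have to reorganise: O7-C1 rises to a double bond, C9-C2 rises to a double bond, and C2-C1 drops to a single bond, which gives `COCC(=C=O)C(C)=O`. As drawn, from left to right, this step is a loss of carbon monoxide from a furan-2,3-dione to an alpha-oxoketene.

What has to be known of any barrier for this step is where its geometries come from. The saddle point and the minima on both sides were optimised at B3LYP-D3(BJ)/def2-SVP, and every other level here is a single point on those geometries. So the questions stay open. How much energy does it take to reach the saddle point at the level of the geometry? What do the two other levels give? What does each level give for the reaction energy? By how much does each barrier differ from the first?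

Energies are given in electronic energy at B3LYP-D3(BJ)/def2-SVP in the gas phase, unless something else is named, and a barrier is counted from the reactant at its lowest located minimum. The opening of the ring costs a barrier of 29.4 kcal/mol in electronic energy above the reactant at its lowest located minimum at B3LYP-D3(BJ)/def2-SVP in the gas phase. Next comes a barrier of 36.2 kcal/mol in electronic energy above the reactant at its lowest located minimum at PBE0-D3(BJ)/def2-SVP//B3LYP-D3(BJ)/def2-SVP in the gas phase. The remaining level returns a barrier of 34.8 kcal/mol in electronic energy above the reactant at its lowest located minimum at ωB97X-D/def2-SVP//B3LYP-D3(BJ)/def2-SVP in the gas phase.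

A sceptic also asks about the two sides of the reaction, apart from the saddle point between them. The calculation assigns the step a 22.4 kcal/mol reaction energy in electronic energy between the separate, relaxed molecules of the two sides at B3LYP-D3(BJ)/def2-SVP in the gas phase. Next comes a 30.6 kcal/mol reaction energy in electronic energy between the separate, relaxed molecules of the two sides at PBE0-D3(BJ)/def2-SVP//B3LYP-D3(BJ)/def2-SVP in the gas phase. The remaining level returns a 24.4 kcal/mol reaction energy in electronic energy between the separate, relaxed molecules of the two sides at ωB97X-D/def2-SVP//B3LYP-D3(BJ)/def2-SVP in the gas phase.

That leaves the size of each difference in the barrier, level by level. Set against B3LYP-D3(BJ)/def2-SVP, PBE0-D3(BJ)/def2-SVP//B3LYP-D3(BJ)/def2-SVP raises the barrier, counted from the reactant at its lowest located minimum, by 6.9 kcal/mol, both in electronic energy in the gas phase. For the remaining level, set against B3LYP-D3(BJ)/def2-SVP, ωB97X-D/def2-SVP//B3LYP-D3(BJ)/def2-SVP raises the barrier, counted from the reactant at its lowest located minimum, by 5.4 kcal/mol, both in electronic energy in the gas phase. Outside that comparison, ωB97M-V/def2-TZVP, which benchmarks usually find more accurate, gives this step a barrier of 28.9 kcal/mol and a reaction energy of +15.1 kcal/mol on the same geometries.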